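`COC(OC)/[CH:4]=[CH:8]/[CH2:9][O:6][C:3](C(Cl)(Cl)Cl)=[NH:7]`

Which bonds change in this step, and how high is its barrier?

N7-C4 has to form and O6-C9 has to break in `COC(OC)/[CH:4]=[CH:8]/[CH2:9][O:6][C:3](C(Cl)(Cl)Cl)=[NH:7]>>COC(OC)[C@H:4]([CH:8]=[CH2:9])[NH:7][C:3](C(Cl)(Cl)Cl)=[O:6]`. The step drawn here, read from left to right, is a [3,3]-sigmatropic rearrangement of an allylic imidate to an amide (the Overman type).

Start with the reactant, `COC(/[CH:4]=[CH:8]/[CH2:9][O:6][C:3](=[NH:7])C(Cl)(Cl)Cl)OC`. Its carbon chain runs from C4 across the double bond to C8 and on to C9, a methylene carbon joined to O6. C4 carries one hydrogen and a dimethoxymethyl group, which is a carbon with two methoxy groups and a hydrogen of its own. C8 carries one hydrogen. O6 links C9 to C3, and C3 bears a trichloromethyl group and a double bond to N7, which carries one hydrogen. Six atoms take part, in this sequence along the chain: N7, C3, O6, C9, C8, C4. At the saddle point the reacting atoms form a ring of six atoms, in the chair shape.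

Two further pairs of bonds change with the two drawn above. N7-C3 drops to a single bond and C3-O6 rises to a double bond. C8-C4 drops to a single bond and C9-C8 rises to a double bond.

In the product, `[CH2:9]=[CH:8][C@H:4]([NH:7][C:3](=[O:6])C(Cl)(Cl)Cl)C(OC)OC`, C4 is a stereocentre drawn with one configuration, and it now bears N7 and a vinyl group made of C8 and C9. C3 is now the carbonyl carbon of an amide, and N7 is its nitrogen.

Counted from the reactant at its lowest located minimum: electronic energies, gas phase, geometries from B3LYP-D3(BJ)/def2-SVP throughout. From M06-2X/def2-TZVP to ωB97M-V/def2-TZVP this step's barrier goes from 35.4 kcal/mol to 33.3 kcal/mol: by -2.1 kcal/mol. Its class, 211 steps computed alike, has a median of -2.1 kcal/mol for that change, with eight of ten from -3.0 kcal/mol to -1.3 kcal/mol: this step lies inside that span. For a next step of this class computed alike, add the class's median to its barrier at M06-2X/def2-TZVP and allow 0.9 kcal/mol either way for the barrier at ωB97M-V/def2-TZVP: in the class itself that held for eight of ten or more of the steps. With nothing added this step's barriers at M06-2X/def2-TZVP and at ωB97M-V/def2-TZVP lie 2.1 kcal/mol apart; the class's median added gives a sum of 33.3 kcal/mol, 0.0 kcal/mol away: within the allowance. The 211 steps counted include this step.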